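`C[C:8](=O)[CH:7](C)/[N:9]=[CH:5]\O`

C8-C5 has to form and C7-C8 has to break in this reaction: `C[C:8](=O)[CH:7](C)/[N:9]=[CH:5]\O>>C[C:8](=O)[CH:5](O)/[N:9]=[CH:7]/C`. What changes in this step is this: a carbon-carbon bond forms, a carbon-carbon bond breaks, a carbon-nitrogen single bond becomes a double bond and a carbon-nitrogen double bond becomes a single bond; the class of this step holds steps that start from one molecule, taken from two public data sets and computed anew, that share one pattern of such changes with it. In the steps of one class the same bonds change and the same ones share an atom; the members have at most 10 non-hydrogen atoms.

The reactant is an open chain with one carbonyl group and one carbon-nitrogen double bond. C8 is the carbonyl carbon: it carries a methyl group and its oxygen, and its third neighbour is C7. C7 has one hydrogen and a methyl group, and it links C8 to N9. N9 is doubly bonded to C5, and C5 bears one hydrogen and a hydroxyl group. C5 and C8 are joined through C7 and N9 in the reactant. C7-C8 breaks and C8-C5 forms, which hands the acetyl group from C7 to C5. C7-N9 rises to a double bond and C5-N9 drops to a single bond. At the saddle point the reacting atoms C5, N9, C7 and C8 form a ring of four atoms. The product is an open-chain imine: C5 now bears the acetyl carbon C8 beside its hydrogen, hydroxyl group and N9, and C7 now bears its methyl group, its hydrogen and the double bond to N9.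

The two barriers are taken from the minimum at the reactant end of the path; one level serves throughout, B3LYP-D3(BJ)/def2-SVP in the gas phase, for geometries and harmonic frequencies too; in this class one molecule passes through the saddle point. Zero-point energy is what a molecule's vibrations keep at absolute zero; a barrier takes in its change from starting point to saddle point. A correction of -3.0 kcal/mol leads from this step's barrier of 75.1 kcal/mol in electronic energy to 72.1 kcal/mol with zero-point energy. In the 139 steps counted for this class the median correction is -2.6 kcal/mol, four in five from -3.7 kcal/mol to -1.7 kcal/mol; this step's correction lies inside that range. For a further step of the class: its electronic barrier less 2.6 kcal/mol, margin 1.1 kcal/mol: enough in at least four of five counted steps. For this step the median correction gives 72.5 kcal/mol, the computed barrier 72.1 kcal/mol: a gap of 0.4 kcal/mol, inside the margin.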